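What happens to the atoms in this step, and what should I allow for when I carry its barrier over to a next step of the same class?

Start from the drawing and from what sits on the reacting atoms: `CC[C@H:7]([C:8](C)=[O:5])[Si:2](C)(C)C>>CC/[CH:7]=[C:8](\C)[O:5][Si:2](C)(C)C`. As drawn, from left to right, this step is a 1,3-shift of a silyl group from carbon to oxygen.

The reactant is a ketone with a silicon substituent on its alpha carbon. Take the atoms one at a time. C8 is the carbonyl carbon: it carries a methyl group, a double bond to O5 and a single bond to C7. O5 is the carbonyl oxygen and bears nothing else. C7 is the neighbouring carbon, and four different groups meet there: a hydrogen, an ethyl group, the carbonyl carbon C8 and the silicon Si2. That makes C7 a stereocentre, and the reactant is drawn as one enantiomer. Si2 carries three methyl groups, and these three stay on it from one side of the arrow to the other. The ethyl group on C7 and the methyl group on C8 also take no part in the bond changes.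

Now count what has to change. Si2-C7 breaks and Si2-O5 forms: one bond lost, one bond made. The other two changes lie along the chain of C7, C8 and O5. C7-C8 rises to a double bond, and C8-O5 drops to a single bond.

The product is a silyl enol ether: O5 now bears silicon, and C7, with its ethyl group and one hydrogen, is a carbon of the double bond and no longer a stereocentre.

On geometries from B3LYP-D3(BJ)/def2-SVP throughout: electronic energies in the gas phase, with barriers from the reactant at its lowest located minimum. -1.5 kcal/mol: by so much this step's barrier moves from B3LYP-D3(BJ)/def2-SVP, 32.9 kcal/mol, to B3LYP-D3(BJ)/def2-TZVP, 31.4 kcal/mol. The 83 steps of its class computed alike show -1.6 kcal/mol in the median for that change, eight of ten between -2.1 kcal/mol and -1.2 kcal/mol: this step lies inside that span. The barrier at B3LYP-D3(BJ)/def2-SVP with the class's median added came within 0.5 kcal/mol of the barrier at B3LYP-D3(BJ)/def2-TZVP in eight of ten or more of these steps: allow for as much on a next step of the class. On this step itself 32.9 kcal/mol with the median added gives 31.3 kcal/mol, 0.1 kcal/mol from the 31.4 kcal/mol at B3LYP-D3(BJ)/def2-TZVP: within that allowance; with nothing added the two barriers lie 1.5 kcal/mol apart; this step is itself among the 83 steps counted.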